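Start with the drawings. Both members use `O=C1C=CC(=O)[C:7](Cl)=[CH:3]1`, a six-membered ring with two carbonyl groups; its reacting double bond is C3-C7, with chlorine on C7 and a hydrogen on C3. The other molecule is `[CH2:2]=[CH:6]/[CH:5]=[CH:8]/Br` in the bromo member and `[CH2:2]=[CH:6]/[CH:5]=[CH:8]/C` in the methyl member. Its end carbons are C2, a bare methylene end, and C8, which carries the one group that varies: bromine in one member, a methyl group in the other. Two bonds form, C2-C3 and C8-C7, and the reacting atoms close a ring of six atoms on the exo path in both members. C5-C6 rises to a double bond, while C2-C6, C5-C8 and C3-C7 each drop to a single bond. So the varied group sits directly on an atom that gains a bond, and the partner atom of that bond, C7, holds the chlorine. The product therefore has bromine or methyl on the ring carbon next to the chlorine-bearing carbon.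

The forecaster reasoned that the methyl group would push electron density into the diene and that this should suit the polarized quinone. The forecaster judged that bromine would be neutral at best toward an electron-poor partner, and it argued that the inductive pull of bromine would offset its lone pairs. The forecaster expected repulsion between bromine and the chlorine on C7 as the C8-C7 bond forms. The forecaster concluded that the methyl member would have the lower barrier, and it guessed a size for the gap.

What follows is electronic energy at ωB97M-V/def2-TZVP on geometries from B3LYP-D3(BJ)/def2-SVP in the gas phase wherever nothing else is named, with each barrier counted from the separated molecules. Concerning the ordering of the two members, the blind forecast that the methyl member would have the lower barrier holds: the barrier in electronic energy above the separated molecules at ωB97M-V/def2-TZVP//B3LYP-D3(BJ)/def2-SVP in the gas phase for the methyl member, 15.1 kcal/mol, is lower than that for the bromo member, 17.4 kcal/mol. The blind forecast of 2.0 kcal/mol for the gap by which the methyl member would lie below the other, both barriers taken in electronic energy above the separated molecules at ωB97M-V/def2-TZVP//B3LYP-D3(BJ)/def2-SVP in the gas phase, came out 0.3 kcal/mol too small, which counts as a hit. The barrier in electronic energy above the separated molecules at ωB97M-V/def2-TZVP//B3LYP-D3(BJ)/def2-SVP in the gas phase of the bromo member lies 2.3 kcal/mol above that of the methyl member.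

Now the transition states, bond by bond. By bond order is meant the Wiberg bond order in the IAO basis, by charge the IAO charge, at B3LYP-D3(BJ)/def2-SVP. The group stands on C8. The bond to ask about next is C8-C7, with C2-C3 on the other side of the ring. At the transition state of the bromo member, C2-C3 is further along than C8-C7, and at the transition state of the methyl member, C2-C3 is further along than C8-C7. The transition state is early in both members. The two members are about the same in the share of its change in bond order that C2-C3 has made, the share of its change in bond order that C8-C7 has made, the charge on C2, the charge on C3 and the charge on C7, all at the transition state. The remaining atom is C8, the one carrying the varied group: the charge on C8 at the transition state of the methyl member, -0.06 e, is more positive than that at the transition state of the bromo member, -0.20 e.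

Where the step ends: the bromo member comes to `O=C1C=CC(=O)[C@@]2(Cl)[C@H](Br)C=CC[C@@H]12`, with a reaction energy for the bromo member of -44.0 kcal/mol in electronic energy between the separate, relaxed molecules of the two sides at ωB97M-V/def2-TZVP//B3LYP-D3(BJ)/def2-SVP in the gas phase. The methyl member comes to `C[C@H]1C=CC[C@@H]2C(=O)C=CC(=O)[C@@]21Cl`, with a reaction energy for the methyl member of -43.0 kcal/mol in electronic energy between the separate, relaxed molecules of the two sides at ωB97M-V/def2-TZVP//B3LYP-D3(BJ)/def2-SVP in the gas phase.

One last comparison for later reference: the barrier in electronic energy above the separated molecules at B3LYP-D3(BJ)/def2-SVP in the gas phase for the bromo member, 10.0 kcal/mol, is higher than that for the methyl member, 7.0 kcal/mol.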